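A: On first seeing the structures, the forecaster thought of a three-membered ring that should open easily. Here is the reactant, `[H]/N=C1/C[C@H:2]2[CH-:7][N@@+:1]12C`. N1 carries the formal positive charge and a methyl group, C7 carries the formal negative charge, and N1, C2 and C7 make up the small ring, fused to a four-membered ring that also holds the imine carbon.

B: And the product?

A: It is `[H]/N=C1/C[CH:2]=[CH:7][N:1]1C`, a five-membered ring without formal charges. N1-C2 breaks, and C7-C2 rises to a double bond.

B: What did the forecaster make of the geometry before the bond goes?

A: The forecaster reasoned, mistakenly, that the carbanion would already be lined up with the breaking bond, since the three atoms share one small ring; in fact the lone pair points out of the plane of that ring, while the bond lies in it. From that premise the forecaster reasoned that no conformational price should be paid.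

B: And the driving force?

A: The forecaster argued that the separated charges would collapse into neutral bonding, and that the product should profit from conjugation of the new double bond with the nitrogen lone pair and the imine. The forecaster also expected the opening of the small ring to release energy. From all this it concluded that the step should be strongly exothermic.

B: What would that imply for the saddle point?

A: The forecaster inferred that the transition state should look like the reactant. It expected the stretching of the nitrogen-carbon bond to lie largely beyond the barrier, and that the flattening of the two carbons would come there too. The climb itself was expected to be small.

B: Then let us go through the calculation, starting with the bond that breaks. How long is it?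

A: The calculation gives N1-C2 at 1.51 Å at the reactant end of the path and N1-C2 at 1.77 Å at the transition state. On that distance, the forecast of 1.85 Å for N1-C2 came out 0.08 Å too long, which counts as a hit.

B: Is this a proper saddle point?

A: The calculation gives a single imaginary frequency of 680i cm-1, and along the path the bonds change in one stage.

B: I want bond orders next. What is meant by them?

A: A word on definitions: by bond order is meant the Wiberg bond order in the IAO basis, by charge the IAO charge, at B3LYP-D3(BJ)/def2-SVP. The calculation then gives a bond order of 0.55 for N1-C2 at the transition state, with a bond order of 1.27 for C7-C2 and a bond order of 0.74 for N1-C7.

B: How does the charge sit on the two ends of the breaking bond?

A: For the carbon the calculation gives 0.00 e on C2 at the reactant end of the path and 0.07 e on C2 at the transition state. For the nitrogen it gives -0.06 e on N1 at the reactant end of the path and -0.11 e on N1 at the transition state.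

B: How far along is the breaking bond?

A: By the calculated bond orders, N1-C2 stands at 40% of its change in bond order. On the position of the saddle point, the blind forecast that the transition state would be early holds: this is an early transition state.

B: Now the energies. Under which convention?

A: For everything that comes now, the level is ωB97M-V/def2-TZVP//B3LYP-D3(BJ)/def2-SVP in the gas phase and the energies are given in electronic energy, unless something else is named; a barrier is counted from the minimum at the reactant end of the path. Across the whole step the calculation gives a -89.4 kcal/mol reaction energy in electronic energy between the minima at the two ends of the path at ωB97M-V/def2-TZVP//B3LYP-D3(BJ)/def2-SVP in the gas phase.

B: And how high is the climb?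

A: The calculation gives a barrier of 9.5 kcal/mol in electronic energy above the minimum at the reactant end of the path at ωB97M-V/def2-TZVP//B3LYP-D3(BJ)/def2-SVP in the gas phase. On that height, the blind forecast of 7.0 kcal/mol for the barrier in electronic energy above the minimum at the reactant end of the path at ωB97M-V/def2-TZVP//B3LYP-D3(BJ)/def2-SVP in the gas phase came out 2.5 kcal/mol too low.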